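`[BH3-:9][NH3+:3].FC(F)(F)[C:6](c1ccccc1Cl)=[O:1]`

Take the molecules as drawn and start with what sits on the reacting atoms. C6 is a carbonyl carbon: it is double-bonded to O1, and it also carries a trifluoromethyl group and a benzene ring with a chlorine on the ring carbon next to the point of attachment. Now look at the second partner. B9 and N3 are bonded to each other, B9 carries three hydrogens and a formal negative charge, and N3 carries three hydrogens and a formal positive charge. H9 is one of the hydrogens on B9, and H3 is one of those on N3. Here is the whole reaction, with labels on the reacting atoms: `[BH3-:9][NH3+:3].FC(F)(F)[C:6](c1ccccc1Cl)=[O:1]>>[BH2:9][NH2:3].FC(F)(F)[C@@H:6](c1ccccc1Cl)[OH:1]`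

As drawn, from left to right, this step is a transfer of two hydrogens from an amine borane to a carbonyl group.

Read the drawing from left to right and you can name the changes yourself. H3-N3 and B9-H9 break, and H3-O1 and H9-C6 form. C6-O1 drops to a single bond. On the right, B9 and N3 each keep two hydrogens, and the former H9 and H3 sit on the neighbouring atoms C6 and O1. The route through these changes is what the calculation has to tell you.

For all that comes, barriers are counted from the complex of the two partners; unless something else is named they are given in electronic energy, in the gas phase, at B3LYP-D3(BJ)/def2-SVP. For the bonds, the bond orders are of Wiberg's kind, in the IAO basis and the charges are IAO charges. The path runs in one stage.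

Where on that path does the transition state lie? The transition state comes at 46% of the stretch of the path in which the bonds change. Keep your eye on H9 and H3 at that spot. At 46% of the stretch of the path in which the bonds change the electronic energy at B3LYP-D3(BJ)/def2-SVP in the gas phase is 6.6 kcal/mol above the complex of the two partners, with H3-O1 at 1.43 Å (bond order 0.24), H9-C6 at 1.42 Å (0.40), H3-N3 at 1.12 Å (0.65), B9-H9 at 1.37 Å (0.51).

How high is the climb, then? It comes out as a barrier in electronic energy above the complex of the two partners at B3LYP-D3(BJ)/def2-SVP in the gas phase that comes to 6.6 kcal/mol. Right beside it stands a barrier in electronic energy above the complex of the two partners at ωB97M-V/def2-TZVP//B3LYP-D3(BJ)/def2-SVP in the gas phase that comes to 9.2 kcal/mol.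

How far have the four forming and breaking bonds come at that saddle point? The four forming and breaking bonds have made 36% of their change in bond order at the transition state, on average: by that measure (under 40% early, over 60% late) it is early; where it lies on the way, in per cent of the stretch, is another measure.

Do the two bonds on H3 change together or one after the other? Along the path H3-O1 and H3-N3 change together.

And H9, on its way from B9 to C6: where does each of its two bonds reach its midpoint? B9-H9 is half changed at 48% of the stretch of the path in which the bonds change, and H9-C6 is half changed at 49% of that stretch.

Now look once more at H9 and H3, this time on the far side of the saddle point. At 95% of the stretch of the path in which the bonds change the electronic energy at B3LYP-D3(BJ)/def2-SVP in the gas phase is 13.6 kcal/mol below the complex of the two partners, with H3-O1 at 0.98 Å (bond order 0.78), H9-C6 at 1.11 Å (0.84), H3-N3 at 1.89 Å (0.09), B9-H9 at 1.83 Å (0.08).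

The point at 95% of that stretch is not the path's end: its energy stands 8.9 kcal/mol above the minimum at the product end of the path. The calculation gives a reaction energy of -22.5 kcal/mol in electronic energy between the minima at the two ends of the path at B3LYP-D3(BJ)/def2-SVP in the gas phase.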